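The azide `C=CC[N:8]=[N+:6]=[N-:5]` carries an allyl group on N8, the nitrogen at one end of its chain, while N5 at the other end bears no substituent. Its partner in the methylsulfonyl member is `[CH2:3]=[C:2](C)S(C)(=O)=O`. There C3 is a methylene end, and C2 bears a methyl group and a methylsulfonyl group. The reaction as drawn is `C=CC[N:8]=[N+:6]=[N-:5].CS(=O)(=O)[C:2](C)=[CH2:3]>>C=CC[N:8]1[N:6]=[N:5][CH2:3][C@:2]1(C)S(C)(=O)=O`. Two bonds form, N8-C2 and N5-C3. In the drawing, C2-C3 drops to a single bond and N8-N6 drops to a single bond. The reacting atoms N8, N6, N5, C3 and C2 form a ring of five atoms at the transition state. The product `C=CC[N:8]1[N:6]=[N:5][CH2:3][C@:2]1(C)S(C)(=O)=O` is a five-membered ring of three nitrogens and two carbons, with the methyl and the methylsulfonyl group both on C2.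

The four members differ in one place, the group on C2 beside the methyl. That group is bonded directly to a reacting atom, the carbon that N8 must reach, while C3 carries two hydrogens in every member. By the atom attached to C2, the groups fall into three kinds. In `[CH2:3]=[C:2](C)C(C)=O` and `[CH2:3]=[C:2](C)C=O`, C2 holds a carbonyl carbon, and one single bond separates the carbon-oxygen double bond from the carbon-carbon double bond. That carbonyl carbon bears a methyl in the acetyl group and a hydrogen in the formyl group. In the methylsulfonyl group, C2 holds a sulfur that bears two oxygens and a methyl. In `[CH2:3]=[C:2](C)CO`, C2 holds a saturated carbon that bears a hydroxyl, and this group has no multiple bond at all.

The forecaster reasoned that the barrier would depend mainly on how well the filled orbital of the azide pairs with the empty orbital of the alkene. It expected that a group pulling electron density out of the double bond through conjugation would lower that empty orbital and with it the barrier. The forecaster judged the formyl group the best at this and expected that its member would have the lowest barrier. The acetyl group should conjugate in the same way. Its extra methyl should weaken the pull and take up room at C2, and the forecaster expected that this member would lie just above the formyl member. The methylsulfonyl group was thought to pull strongly by induction but to conjugate less well. The forecaster argued that its size at the bonding site of N8 would place it third. The hydroxymethyl group should neither conjugate nor withdraw appreciably, and the forecaster expected that this member would have the highest barrier.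

The energies now enter, and the level is ωB97M-V/def2-TZVP//B3LYP-D3(BJ)/def2-SVP in the gas phase, the energies are given in electronic energy and a barrier is counted from the separated molecules, unless something else is named. As to the barriers themselves, the blind forecast that the barriers would rise in the order the formyl member, the acetyl member, the methylsulfonyl member and the hydroxymethyl member does not hold: in rising order of the barrier in electronic energy above the separated molecules at ωB97M-V/def2-TZVP//B3LYP-D3(BJ)/def2-SVP in the gas phase: the methylsulfonyl member, 16.2 kcal/mol; the acetyl member, 18.2 kcal/mol, and the formyl member, 18.5 kcal/mol, about the same; the hydroxymethyl member, 20.1 kcal/mol. Across the series the calculation finds a range of 3.9 kcal/mol between the lowest and the highest value of the barrier in electronic energy above the separated molecules at ωB97M-V/def2-TZVP//B3LYP-D3(BJ)/def2-SVP in the gas phase in the series.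

Now the reaction energies. The calculation arranges the members by this quantity, in rising order of the reaction energy in electronic energy between the separate, relaxed molecules of the two sides at ωB97M-V/def2-TZVP//B3LYP-D3(BJ)/def2-SVP in the gas phase: the hydroxymethyl member, -33.3 kcal/mol, and the methylsulfonyl member, -32.8 kcal/mol, about the same; the acetyl member, -28.4 kcal/mol, and the formyl member, -28.3 kcal/mol, about the same. Does the reaction energy go along with the barrier here?

Among the four members, in two of the four pairs that differ in both, the lower barrier in electronic energy above the separated molecules at ωB97M-V/def2-TZVP//B3LYP-D3(BJ)/def2-SVP in the gas phase goes with the lower reaction energy between the separate, relaxed molecules of the two sides, in the other two with the higher: the two do not go one way together; in one further pair the barrier differs though the reaction energy does not.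

The next quantity is the distance N5-C3 at the transition state. The optimised structures place N5-C3 at 2.02 Å at the transition state of the methylsulfonyl member and N5-C3 at 2.06 Å at the transition state of the acetyl member. Beside these stand N5-C3 at 2.13 Å at the transition state of the hydroxymethyl member and N5-C3 at 2.04 Å at the transition state of the formyl member. Does this distance go along with the barrier here?

Among the four members, in every pair that differs in both, the lower barrier in electronic energy above the separated molecules at ωB97M-V/def2-TZVP//B3LYP-D3(BJ)/def2-SVP in the gas phase goes with the shorter N5-C3 distance at the transition state; in one further pair the barrier differs though that distance does not.

The charges come next. Charges are IAO charges and bond orders are Wiberg bond orders in the IAO basis, at B3LYP-D3(BJ)/def2-SVP. In the calculation, in rising order of the charge on C2 at the transition state: the methylsulfonyl member, -0.17 e; the formyl member, 0.01 e, and the acetyl member, 0.02 e, about the same; the hydroxymethyl member, 0.06 e. Does the charge on C2 go along with the barrier here?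

Among the four members, in every pair that differs in both, the lower barrier in electronic energy above the separated molecules at ωB97M-V/def2-TZVP//B3LYP-D3(BJ)/def2-SVP in the gas phase goes with the more negative charge on C2 at the transition state.

The atom that bonds to C2 is N8. On this atom the calculation has, in rising order of the charge on N8 at the transition state: the hydroxymethyl member, -0.22 e; the acetyl member, -0.19 e, and the formyl member, -0.19 e, and the methylsulfonyl member, -0.19 e, about the same. For N5 and C3 the computed structures carry N5 with a charge of -0.16 e at the transition state of the methylsulfonyl member and C3 with a charge of -0.29 e. Those two atoms carry N5 with a charge of -0.18 e at the transition state of the hydroxymethyl member and C3 with a charge of -0.31 e.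

How far have the two new bonds come at the transition state? The transition state is early in all four members. By bond order, the two forming bonds have made 39% of their change in bond order on average at the transition state of the methylsulfonyl member, and the two forming bonds have made 36% of their change in bond order on average at the transition state of the acetyl member. Likewise, the two forming bonds have made 34% of their change in bond order on average at the transition state of the hydroxymethyl member, and the two forming bonds have made 37% of their change in bond order on average at the transition state of the formyl member. How evenly do the two bonds change? The calculation assigns a synchronicity of 0.88 at the transition state of the methylsulfonyl member and a synchronicity of 0.83 at the transition state of the acetyl member. The remaining pair has a synchronicity of 0.90 at the transition state of the hydroxymethyl member and a synchronicity of 0.81 at the transition state of the formyl member.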